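`COC(=O)Oc1cc[c:1]([O:6][C:8](OC)=[S:7])cc1`

Notes to self, starting at the reacting atoms. C1 is a carbon of a benzene ring, and it carries O6. Both ring positions next to C1 carry hydrogen, and the ring position opposite C1 carries a methoxycarbonyloxy group. O6 links C1 to C8, the thiocarbonyl carbon. C8 has a double bond to S7 and a methoxy group as its third substituent, which puts three heteroatoms on that carbon. Neither structure carries a formal charge. The step as drawn: `COC(=O)Oc1cc[c:1]([O:6][C:8](OC)=[S:7])cc1>>COC(=O)Oc1cc[c:1]([S:7][C:8](OC)=[O:6])cc1`. The step drawn here, read from left to right, is a 1,3 shift of an aryl group from oxygen to sulfur in O-aryl thiono compounds.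

The reacting atoms are C1, O6, C8 and S7. Reactant and product are isomers: one molecule in, one molecule out. In the reactant, S7 is bonded to C8 alone, and the path from S7 to C1 runs through C8 and O6. At the ring carbon, C1-O6 breaks and C1-S7 forms. Between the other atoms of the unit, O6-C8 rises to a double bond and C8-S7 drops to a single bond. New in the product are the aryl-sulfur bond and the carbonyl at C8: S7 now bears the ring and C8, and O6 is a carbonyl oxygen bonded to C8 alone.

On geometries from B3LYP-D3(BJ)/def2-SVP throughout: electronic energies in the gas phase, with barriers from the reactant at its lowest located minimum. Between B3LYP-D3(BJ)/def2-SVP and ωB97M-V/def2-TZVP this step's barrier moves by +1.4 kcal/mol: from 44.6 kcal/mol to 46.0 kcal/mol. The moves of 253 steps computed alike in its class have the median +1.6 kcal/mol; eight of ten of those steps lie between +1.0 kcal/mol and +2.2 kcal/mol: this step lies inside that span. For a next step of this class computed alike, add the class's median to its barrier at B3LYP-D3(BJ)/def2-SVP and allow 0.6 kcal/mol either way for the barrier at ωB97M-V/def2-TZVP: eight of ten or more of the steps counted came within the allowance. If nothing is added, this step's barrier at B3LYP-D3(BJ)/def2-SVP is 1.4 kcal/mol off the one at ωB97M-V/def2-TZVP; the class's median added gives a sum of 46.2 kcal/mol, 0.2 kcal/mol away: within the allowance. This step is one of the 253 steps counted.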